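`F/[CH:9]=[CH:5]/[CH:8]=[CH2:1].C[C:3](C)=[CH:7]C(=O)C(F)(F)F`

Begin with the ring of six reacting atoms at the saddle point, C1, C8, C5, C9, C3 and C7, and find them for yourself in the drawing: `F/[CH:9]=[CH:5]/[CH:8]=[CH2:1].C[C:3](C)=[CH:7]C(=O)C(F)(F)F>>C[C:3]1(C)[C@@H:9](F)[CH:5]=[CH:8][CH2:1][C@@H:7]1C(=O)C(F)(F)F`.

The step drawn here, read from left to right, is a Diels-Alder reaction.

What changes in that ring? Read the two sides and you can say it yourself. C1 joins C7 and C9 joins C3, so two new bonds form. C7-C3 drops to a single bond. In the fluorinated partner, C5-C9 and C1-C8 each drop to a single bond, and C8-C5 rises to a double bond. The fluorine stays on C9, the trifluoroacetyl group stays on C7, and the two methyl groups stay on C3. The transition state is exo, with the carbonyl of the trifluoroacetyl group s-cis to the reacting C7-C3 double bond.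

Where was this geometry found? The saddle point and the minima on both sides were optimised at B3LYP-D3(BJ)/def2-SVP, and every other level you meet today is a single point on those geometries. Two questions stand open, then. How high is this barrier? And how far does the number differ from level to level?

For the energies below, unless something else is named, barriers are counted from the separated molecules and given in electronic energy, in the gas phase, at B3LYP-D3(BJ)/def2-SVP.

Take the shifts before the barriers. Stay with one functional and swap the basis set: in electronic energy in the gas phase, the change from B3LYP-D3(BJ)/def2-SVP to B3LYP-D3(BJ)/6-31G(d)//B3LYP-D3(BJ)/def2-SVP moves the barrier, counted from the separated molecules, by 0.5 kcal/mol: the two values count as about the same. Keep that basis set and change the functional: in electronic energy in the gas phase, the change from B3LYP-D3(BJ)/def2-SVP to M06-2X/6-31G(d)//B3LYP-D3(BJ)/def2-SVP raises the barrier, counted from the separated molecules, by 1.4 kcal/mol. Now go back to the basis set of the geometry's own level: in electronic energy in the gas phase, the change from B3LYP-D3(BJ)/def2-SVP to PBE0-D3(BJ)/def2-SVP//B3LYP-D3(BJ)/def2-SVP lowers the barrier, counted from the separated molecules, by 1.3 kcal/mol. The remaining level on that basis set comes next: in electronic energy in the gas phase, the change from B3LYP-D3(BJ)/def2-SVP to ωB97X-D/def2-SVP//B3LYP-D3(BJ)/def2-SVP raises the barrier, counted from the separated molecules, by 4.4 kcal/mol.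

And the barriers themselves, how high are they? With the saddle point and the minima on both sides kept as optimised at B3LYP-D3(BJ)/def2-SVP, the barrier in electronic energy above the separated molecules in the gas phase comes to 13.1 kcal/mol at B3LYP-D3(BJ)/def2-SVP, 12.6 kcal/mol at B3LYP-D3(BJ)/6-31G(d), 14.5 kcal/mol at M06-2X/6-31G(d), 11.8 kcal/mol at PBE0-D3(BJ)/def2-SVP and 17.5 kcal/mol at ωB97X-D/def2-SVP.

Now the reaction energies, from the reactants on the left to the product on the right. The calculation closes the step with a -40.3 kcal/mol reaction energy between the separate, relaxed molecules of the two sides, in electronic energy at B3LYP-D3(BJ)/def2-SVP in the gas phase. Beside it stands a -40.4 kcal/mol reaction energy between the separate, relaxed molecules of the two sides, in electronic energy at B3LYP-D3(BJ)/6-31G(d)//B3LYP-D3(BJ)/def2-SVP in the gas phase. Next comes a -48.1 kcal/mol reaction energy between the separate, relaxed molecules of the two sides, in electronic energy at M06-2X/6-31G(d)//B3LYP-D3(BJ)/def2-SVP in the gas phase. Then you have a -49.3 kcal/mol reaction energy between the separate, relaxed molecules of the two sides, in electronic energy at PBE0-D3(BJ)/def2-SVP//B3LYP-D3(BJ)/def2-SVP in the gas phase. The series closes with a -48.5 kcal/mol reaction energy between the separate, relaxed molecules of the two sides, in electronic energy at ωB97X-D/def2-SVP//B3LYP-D3(BJ)/def2-SVP in the gas phase.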